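With `CC(C)/[CH:8]=[S+:2]/[O-:4].C[C:9](c1ccco1)=[CH2:1]>>CC(C)[C@@H:8]1[S:2][O:4][C@:9](C)(c2ccco2)[CH2:1]1` on the board, the forecaster reasoned that C8 and O4 would be the two ends of a three-atom dipole.

As drawn, from left to right, this step is a 1,3-dipolar cycloaddition of a sulfine (a thiocarbonyl oxide) to an alkene. Partner A is `CC(C)/[CH:8]=[S+:2]/[O-:4]`, which bears S2, O4 and C8, and partner B is `[CH2:1]=[C:9](C)c1ccco1`, which bears C1 and C9.

Let us read the drawing slowly. C8 carries the isopropyl group and one hydrogen, and it is doubly bonded to S2, which carries O4. C9 carries a methyl group and the furan ring, and it is doubly bonded to C1, the methylene end. Two bonds form, C8-C1 and O4-C9, and they close a ring of five atoms with sulfur and oxygen side by side.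

The forecaster reasoned that C8 would be the nucleophilic end of the dipole (probably a mistake, as in a sulfine that end is usually the oxygen) and that it would aim at C1. It reasoned that attack at C1 would build positive character on C9, with its methyl group and furan ring, though that follows only if C8 attacks as an electrophile, not as the nucleophile it was taken for. The forecaster thought that the furan oxygen could delocalize that charge. O4 was thought to be a weak nucleophile that would then complete the ring at C9. The forecaster expected the carbon-carbon bond to be much more advanced at the transition state than the carbon-oxygen bond. The forecaster judged that bond formation would be incomplete at that point, so that the transition state should sit early. For the barrier it reasoned that a reactive dipole meeting an electron-rich alkene should keep the electronic climb down, and it expected the loss of translational and rotational freedom to add to that in free energy.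

Now we go to the saddle point and take the forming bonds one at a time. The calculation locates an exo transition state, with the reacting atoms in a ring of five. Endo and exo go by the alkene's methyl group here, and not by its aryl group.

The optimised structure has a C8-C1 distance of 2.10 Å at the transition state, and the forecast of 2.20 Å for C8-C1 came out 0.10 Å too long, which counts as a hit. For the carbon-oxygen contact we read an O4-C9 distance of 2.84 Å. The forecast of 2.65 Å for O4-C9 came out 0.19 Å too short.

Where do these two distances end up? The ring of the product has a C8-C1 distance of 1.54 Å at the product end of the path and an O4-C9 distance of 1.46 Å.

Distances tell us part of the story, and we want a second measure beside them. The bond orders are of Wiberg's kind, in the IAO basis and the charges are IAO charges, at B3LYP-D3(BJ)/def2-SVP. At the saddle point the forming bonds show C8-C1 with a bond order of 0.45 at the transition state and O4-C9 with a bond order of 0.10. Among the bonds already drawn in the partners we find C8-S2 with a bond order of 1.27, C1-C9 with a bond order of 1.44 and S2-O4 with a bond order of 1.18.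

Now we put the forming bonds on a common scale. C8-C1 stands at 45% of its change in bond order, and O4-C9 stands at 11% of its change in bond order. The two forming bonds have made 28% of their change in bond order on average. Beside that figure we write a synchronicity of 0.40 at the transition state. On the position of the saddle point along the path, the blind forecast that the transition state would be early holds: the transition state is early.

That leaves the energies, and we fix our convention before writing any of them down: unless something else is named, an energy here is a free energy (low modes after Grimme, 1 atm) at ωB97M-V/def2-TZVP on geometries from B3LYP-D3(BJ)/def2-SVP in the gas phase, and a barrier is counted from the separated molecules.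

We begin with the frontier orbitals of the two molecules. The gap from the HOMO of partner A to the LUMO of partner B at B3LYP-D3(BJ)/def2-SVP, 5.8 eV, is larger than the gap from the HOMO of partner B to the LUMO of partner A at B3LYP-D3(BJ)/def2-SVP, 3.8 eV.

Next we pull the saddle point apart into its two partners. The electronic distortion energy of partner B at B3LYP-D3(BJ)/def2-SVP in the gas phase, 9.6 kcal/mol, is smaller than that of partner A, 11.3 kcal/mol. Set back in place, the pair shows an electronic interaction energy of -19.3 kcal/mol between the two distorted partners at the transition state at B3LYP-D3(BJ)/def2-SVP in the gas phase.

How do the two ends of the step compare? The calculation gives a -14.8 kcal/mol reaction energy in free energy (low modes after Grimme, 1 atm) between the separate, relaxed molecules of the two sides at ωB97M-V/def2-TZVP//B3LYP-D3(BJ)/def2-SVP in the gas phase.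

One quantity remains on the board, the height of the pass itself. For this step the calculation arrives at a barrier in free energy (low modes after Grimme, 1 atm) above the separated molecules at ωB97M-V/def2-TZVP//B3LYP-D3(BJ)/def2-SVP in the gas phase that comes to 27.8 kcal/mol. The blind forecast of 24.0 kcal/mol for the barrier in free energy (low modes after Grimme, 1 atm) above the separated molecules at ωB97M-V/def2-TZVP//B3LYP-D3(BJ)/def2-SVP in the gas phase came out 3.8 kcal/mol too low.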